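A: Two bonds matter in `N(/c1ccccc1)=N\c1[c:2]([O-:1])[nH]c2ccc(cc21)F.C[CH2:5][Br:6]>>C[CH2:5][O:1][c:2]1[nH]c2c(cc(F)cc2)c1/N=N/c1ccccc1.[Br-:6]`: O1-C5 forms and C5-Br6 breaks. O1 carries the formal negative charge of the substrate and is bonded to C2 of the five-membered ring. C5 is the methylene carbon of the bromoethane, and Br6 appears among the products as bromide.

B: What is the step called?

A: In kind, the step is an SN2 attack on an alkyl halide by an aryloxide.

B: How high is its barrier, then? And is that one number, or several for one saddle point?

A: Several, all correct. For what comes now, the measure is gas-phase electronic energy, from the isolated molecules, except where stated. The origin of both geometries and energies is a neural network potential, OrbMol v2. This saddle point carries a 13.2 kcal/mol barrier in electronic energy above the separated molecules. The path began from one starting conformer.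

B: That is the bare electronic energy. What happens when we turn to free energy?

A: The barrier counted from the separated molecules climbs by 12.7 kcal/mol once free energy (298 K, 1 atm, low modes treated after Grimme) takes the place of electronic energy. The same saddle point then carries a 25.9 kcal/mol barrier in free energy above the separated molecules.

B: Free energy with which treatment of the soft vibrations?

A: Low modes after Grimme: each vibration's entropy lies between that of a harmonic oscillator and that of a free rotor, the softer the vibration the closer to the rotor, while zero-point energy and enthalpy stay harmonic.

B: Now the count itself. Two partners are drawn, so where does it begin?

A: There are two zeros to choose from. Beside the numbers so far, this saddle point carries a 23.4 kcal/mol barrier in electronic energy above the partners' complex. The electronic barrier is 10.2 kcal/mol higher from the complex of the two partners than from the separate molecules.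

B: And in free energy, on that second zero?

A: There the saddle point carries a 24.9 kcal/mol barrier in free energy above the complex of the two partners. The potential imitates ωB97M-V/def2-TZVPD.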